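Bonds to make and break in `C[Si](C)(C)[C:9](=[CH2:3])[CH-:1][N+:8]#[C:2]C>>C[Si](C)(C)[C:9]1=[CH:1][N:8]=[C:2](C)[CH2:3]1`: C2-C3 forms, and no bond breaks. As drawn, from left to right, this step is a 1,5-electrocyclisation of a C-vinyl nitrile ylide. Keeping track of the rest: C9-C3 drops to a single bond and C1-C9 rises to a double bond, while C2-N8 goes from triple as drawn to double as drawn. C1-N8 is drawn single on both sides. The ring in the product has five atoms: C9, C1, N8, C2 and C3.

Next, what sits where. C9 carries the trimethylsilyl group, C2 carries a methyl group, and C3 is a methylene end. C1 holds one hydrogen and the formal negative charge, and the formal positive charge is on N8.

Open points for later me. How far apart are C2 and C3 at the saddle point? How much of the new bond exists there, and how have the other bonds moved with it? Where between reactant and product does the saddle point lie? Do the charges on the two ends of the new bond shift on the way there? How high is the climb, and where does the step end?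

Distance to begin with. The optimised structure has C2-C3 measuring 2.46 Å at the transition state, to set beside C2-C3 measuring 1.51 Å at the product end of the path. Charges are IAO charges and bond orders are Wiberg bond orders in the IAO basis. The saddle point has a bond order of 0.31 for C2-C3 at the transition state, and C2-C3 has covered 24% of the way to its product bond order. The saddle point is early. The other bonds of the ring-to-be show a bond order of 1.33 for C1-C9 at the transition state, a bond order of 1.56 for C9-C3 and a bond order of 1.94 for C2-N8. For the bond drawn single on both sides, the calculation finds a bond order of 1.38 for C1-N8. Along the path the bonds change in one stage.

Now the two ends of the new bond. The path opens with C2 with a charge of -0.03 e at the reactant end of the path, next to C3 with a charge of -0.30 e. Then comes C2 with a charge of 0.05 e at the transition state, next to C3 with a charge of -0.32 e.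

On to the energies: unless something else is named, an energy here is a free energy (harmonic, 1 M) at B3LYP-D3(BJ)/def2-SVP in the gas phase, and a barrier is counted from the reactant at its lowest located minimum. The calculation gives a 12.6 kcal/mol barrier in free energy (harmonic, 1 M) above the reactant at its lowest located minimum at B3LYP-D3(BJ)/def2-SVP in the gas phase. For the end of the step, the computed value is a reaction energy in free energy (harmonic, 1 M) between the separate, relaxed molecules of the two sides at B3LYP-D3(BJ)/def2-SVP in the gas phase that comes to -40.1 kcal/mol. This step's reaction energy is better taken from ωB97M-V/def2-TZVP, which on the same geometries gives -49.9 kcal/mol in free energy.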